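`Br[C:2]#[N+:1][O-:9].FC(F)(F)/[N:5]=[CH:6]/c1ccccc1`

Which bonds change when a nitrile oxide bearing bromine meets an imine bearing a trifluoromethyl group, and how high is the barrier of that step? As drawn, bromine sits on C2 of the nitrile oxide, the trifluoromethyl group sits on N5 of the imine, and a phenyl group and one hydrogen sit on C6: `Br[C:2]#[N+:1][O-:9].FC(F)(F)/[N:5]=[CH:6]/c1ccccc1>>FC(F)(F)[N:5]1[C:2](Br)=[N:1][O:9][C@H:6]1c1ccccc1`. The step drawn here, read from left to right, is a 1,3-dipolar cycloaddition of a nitrile oxide to an imine. The nitrile oxide, `Br[C:2]#[N+:1][O-:9]`, is a chain of four atoms: bromine, C2, N1 and O9. C2 is triply bonded to N1, N1 carries the formal positive charge, and O9, joined to N1 by a single bond, carries the formal negative charge. The imine, `FC(F)(F)/[N:5]=[CH:6]/c1ccccc1`, has a double bond between N5 and C6. N5 bears the trifluoromethyl group, whose carbon carries three fluorines, and the phenyl ring on C6 has no further substituent. Neither N5 nor C6 carries a formal charge. The two ends of the nitrile oxide chain that take up the imine are C2 and O9. Two bonds form, C2-N5 and O9-C6, and no bond breaks as drawn. In the same step C2-N1 drops to a double bond and N5-C6 drops to a single bond. The product, `FC(F)(F)[N:5]1[C:2](Br)=[N:1][O:9][C@H:6]1c1ccccc1`, holds a new ring of five atoms, N5, C2, N1, O9 and C6, and all of these are formally neutral. C2 now bears bromine, N5 and its double bond to N1. N5 bears the trifluoromethyl group, C2 and C6. C6 now bears O9, N5, the phenyl group and hydrogen, and it is drawn as a stereocentre of one configuration. Geometries from B3LYP-D3(BJ)/def2-SVP; on them electronic energies in the gas phase, barriers from the separated molecules. From B3LYP-D3(BJ)/def2-SVP to B3LYP-D3(BJ)/def2-TZVP this step's barrier goes from 5.6 kcal/mol to 8.5 kcal/mol: by +2.9 kcal/mol. Its class, 50 steps computed alike, has a median of +3.1 kcal/mol for that change, with eight of ten from +2.0 kcal/mol to +4.2 kcal/mol: this step lies inside that span. What to allow for on a next step of this class computed alike: 1.1 kcal/mol around the barrier at B3LYP-D3(BJ)/def2-SVP with the class's median added, as in eight of ten or more of these steps. On this step itself 5.6 kcal/mol with the median added gives 8.7 kcal/mol, 0.2 kcal/mol from the 8.5 kcal/mol at B3LYP-D3(BJ)/def2-TZVP: within that allowance; with nothing added the two barriers lie 2.9 kcal/mol apart; this step is itself among the 50 steps counted.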